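On seeing the structures, the forecaster thought of a conjugated four-atom chain that would fold back onto itself to make a small ring. The open chain is `[H]/N=C(N)\N=N\N(C)C`, with labels `[H]/[N:3]=[C:8](N)\[N:7]=[N:4]\N(C)C`. N3 is the imine nitrogen and carries a hydrogen. C8 comes next and bears the amino group. N7 links C8 to N4, and N4 carries the dimethylamino group. The ring compound drawn at the other end is `CN(C)[n:4]1[nH:3][c:8](N)[n:7]1`. In it N3 and N4 are joined, so the ring has four members: three nitrogens and one carbon. Only the N4-N3 bond forms. No bond of the skeleton is cut, and the hydrogen stays on N3.

The forecaster reasoned that the dimethylamino group would push electron density into the azo unit and that this should help N4 reach N3. It thought that the amino group on C8 would stabilise both ends of the path somewhat. The forecaster argued that the ring should be costly, with two nitrogen-nitrogen bonds and with lone pairs on neighbouring atoms that would repel each other. The ring was therefore expected to lie above the open chain in energy. From such a closure the forecaster inferred that the transition state would come late and would look like the ring. It reasoned that the new nitrogen-nitrogen contact should by then be fairly short, since nitrogen is a small atom. For the barrier, the forecaster pictured the intrinsic cost of closing a four-atom chain, and it expected the lone-pair repulsion to come on top of that.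

Now to what the calculation gives, beginning with the geometry of the saddle point. The reacting atoms form a ring of four atoms there, and the structure has a single imaginary frequency of 287i cm-1. The question for the closing bond is how near the two nitrogens have come. The calculation gives N4-N3 measuring 1.88 Å at the transition state, and the forecast of 1.95 Å for N4-N3 was 0.07 Å too long, which counts as a hit. For reference, the same calculation gives N4-N3 measuring 1.56 Å at the product end of the path.

Next comes the question of how the bonding is spread round the ring at that point. A word on definitions is needed: bond orders are Wiberg bond orders in the IAO basis and charges are IAO charges, at B3LYP-D3(BJ)/def2-SVP. The calculation gives an N4-N3 bond order of 0.61 at the transition state and an N4-N7 bond order of 1.04. On the carbon side it gives a C8-N3 bond order of 1.14 and a C8-N7 bond order of 1.55. As for the course of these changes, along the path the bonds change in one stage. The charges on the two nitrogens that meet can be followed as well. For the imine nitrogen the calculation gives -0.55 e on N3 at the reactant end of the path and -0.50 e on N3 at the transition state. For its partner it gives -0.03 e on N4 at the reactant end of the path and 0.00 e on N4 at the transition state. How far along is the new bond at the saddle point? By the calculated bond orders, N4-N3 has made 68% of its change in bond order. On the position of the saddle point along the path: the blind forecast that the transition state would be late holds: the transition state is late.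

What remains is the energy. The convention comes before any value: energies are given in electronic energy at ωB97M-V/def2-TZVP//B3LYP-D3(BJ)/def2-SVP in the gas phase, unless something else is named, and a barrier is counted from the minimum at the reactant end of the path. For the ring against the open chain the calculation gives a reaction energy of 46.7 kcal/mol in electronic energy between the minima at the two ends of the path at ωB97M-V/def2-TZVP//B3LYP-D3(BJ)/def2-SVP in the gas phase. For the climb to the saddle point it gives a barrier of 53.2 kcal/mol in electronic energy above the minimum at the reactant end of the path at ωB97M-V/def2-TZVP//B3LYP-D3(BJ)/def2-SVP in the gas phase. On that height: the blind forecast of 42.0 kcal/mol for the barrier in electronic energy above the minimum at the reactant end of the path at ωB97M-V/def2-TZVP//B3LYP-D3(BJ)/def2-SVP in the gas phase was 11.2 kcal/mol too low.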